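Start with what sits on the reacting atoms. In the nitrile oxide `FC(F)(F)[C:3]#[N+:6][O-:7]`, C3 carries the trifluoromethyl group and is tied through N6 to the terminal oxygen O7. In the alkene `CO/[CH:4]=[CH:8]/[N+](=O)[O-]`, C4 bears the methoxy group and C8 the nitro group. To reach `CO[C@@H:4]1[O:7][N:6]=[C:3](C(F)(F)F)[C@H:8]1[N+](=O)[O-]`, the C3-C8 bond forms and the O7-C4 bond forms, and a five-membered ring results.

The forecaster reasoned that the methoxy group pushes density toward C8 while the nitro group would leave C4 open to attack by oxygen. It reasoned that the trifluoromethyl group makes the dipole carbon hungry for electrons, so that each end of the dipole should find a suitable end of the alkene. The forecaster expected strong orbital interaction in both directions and therefore an easy climb, easier than for a plain nitrile oxide on a plain alkene. For the reaction energy, the forecaster argued that trading two pi bonds for two sigma bonds should release a great deal of energy. It thought that losing the conjugation of the alkene would take something back.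

A convention comes before any figure: unless something else is named, an energy here is an electronic energy at ωB97M-V/def2-TZVP on geometries from B3LYP-D3(BJ)/def2-SVP in the gas phase, and a barrier is counted from the separated molecules. For this saddle point the calculation finds a barrier in electronic energy above the separated molecules at ωB97M-V/def2-TZVP//B3LYP-D3(BJ)/def2-SVP in the gas phase that comes to 12.0 kcal/mol. On the height of the climb, the blind forecast of 8.0 kcal/mol for the barrier in electronic energy above the separated molecules at ωB97M-V/def2-TZVP//B3LYP-D3(BJ)/def2-SVP in the gas phase came out 4.0 kcal/mol too low. The blind forecast of -42.0 kcal/mol for the reaction energy in electronic energy between the separate, relaxed molecules of the two sides at ωB97M-V/def2-TZVP//B3LYP-D3(BJ)/def2-SVP in the gas phase came out 9.8 kcal/mol too high.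

That is one way of quoting the barrier. The next way of quoting it is a barrier in electronic energy with zero-point energy above the separated molecules at ωB97M-V/def2-TZVP//B3LYP-D3(BJ)/def2-SVP in the gas phase that comes to 12.1 kcal/mol. Then comes a barrier in enthalpy above the separated molecules at ωB97M-V/def2-TZVP//B3LYP-D3(BJ)/def2-SVP in the gas phase that comes to 11.9 kcal/mol. The free energy of activation is the difference in free energy between the saddle point and the starting molecules, the quantity that enters a rate expression. In its harmonic form the computed result is a barrier in free energy (harmonic, 1 atm) above the separated molecules at ωB97M-V/def2-TZVP//B3LYP-D3(BJ)/def2-SVP in the gas phase that comes to 25.3 kcal/mol. With the low modes treated separately, the same saddle point has a barrier in free energy (low modes after Grimme, 1 atm) above the separated molecules at ωB97M-V/def2-TZVP//B3LYP-D3(BJ)/def2-SVP in the gas phase that comes to 25.8 kcal/mol. Changing the standard state leaves a barrier in free energy (low modes after Grimme, 1 M) above the separated molecules at ωB97M-V/def2-TZVP//B3LYP-D3(BJ)/def2-SVP in the gas phase that comes to 23.9 kcal/mol.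

Now keep the geometries and change the method: the barrier in electronic energy above the separated molecules in the gas phase, always with the saddle point and the minima on both sides as optimised at B3LYP-D3(BJ)/def2-SVP, comes to 6.7 kcal/mol at B3LYP-D3(BJ)/def2-SVP, 10.4 kcal/mol at M06-2X/6-31G(d), 10.6 kcal/mol at ωB97X-D/def2-SVP, 14.5 kcal/mol at ωB97X-D/def2-TZVP and 12.0 kcal/mol at ωB97M-V/def2-TZVP. Measured against the geometry's own method, set against B3LYP-D3(BJ)/def2-SVP, ωB97X-D/def2-TZVP//B3LYP-D3(BJ)/def2-SVP raises the barrier, counted from the separated molecules, by 7.8 kcal/mol, both in electronic energy in the gas phase.

Solvent models come at the end. For acetonitrile, going from the gas phase to the SMD (solvation model based on density) continuum model of acetonitrile at B3LYP-D3(BJ)/def2-SVP, in electronic energy, raises the barrier, counted from the separated molecules, by 1.4 kcal/mol. For toluene, going from the gas phase to the SMD (solvation model based on density) continuum model of toluene at B3LYP-D3(BJ)/def2-SVP, in electronic energy, raises the barrier, counted from the separated molecules, by 1.5 kcal/mol.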